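A: Start with what is drawn. The reactant is `[H]/N=C/C(O)/N=N/[H]`, with labels `[H]/N=C/[CH:7](/[N:1]=[N:8]/[H])[OH:2]`. C7 carries four things: the hydrogen H7, the hydroxyl group made of O2 and H2, the azo unit that begins at N1 and runs on to N8, and the carbon of an imine group.

B: And the product?

A: `[H]/N=C/[C:7](=[O:2])[NH:1][NH2:8]`. The former H7 now sits on N1 and the former H2 on N8, and C7 is a carbonyl carbon.

B: Then name the bonds.

A: N1-H7 forms and N8-H2 forms. C7-H7 breaks and O2-H2 breaks. C7-O2 rises to a double bond, and N1-N8 drops to a single bond. At the transition state the reacting atoms form a ring of six atoms.

B: Two hydrogens move in the same step. What would one expect from the structures alone?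

A: A forecaster who saw only the structures reasoned that the two transfers differ in kind. It thought that the move of H2 from oxygen to the outer azo nitrogen should be the easy part. The shift of H7 from carbon to the neighbouring nitrogen was expected to be the costly part. The forecaster argued that this shift should become easier once O2 has begun to give up its proton.

B: And what sequence would that give?

A: The forecaster expected N8-H2 to change before C7-H7, over one saddle point but in two stages. It reasoned that the shift of H7 should set the cost of the climb. The forecaster judged that the transition state should be central.

B: Before any numbers, the conventions.

A: On the energies, barriers are counted from the minimum at the reactant end of the path; unless something else is named they are given in electronic energy, in the gas phase, at B3LYP-D3(BJ)/def2-SVP. For the bonds, by bond order is meant the Wiberg bond order in the IAO basis.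

B: Where do the four bonds to hydrogen stand near the reactant end?

A: Look at both hydrogens and at their two partners each: 2% into the stretch of the path in which the bonds change, the electronic energy at B3LYP-D3(BJ)/def2-SVP in the gas phase stands at 6.1 kcal/mol above the minimum at the reactant end of the path; N1-H7 is 2.02 Å long (bond order 0.01), N8-H2 is 1.58 Å long (0.19), C7-H7 is 1.12 Å long (0.87), O2-H2 is 1.01 Å long (0.69).

B: Now the sequence of the two transfers.

A: The blind forecast that N8-H2 would change before C7-H7 along the path holds: along the path C7-H7 lags behind N8-H2.

B: What of the donor side, O2-H2 set against C7-H7?

A: Along the path C7-H7 lags behind O2-H2.

B: And the two bonds of H7 themselves?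

A: Along the path C7-H7 and N1-H7 change together.

B: Does that make separate stages?

A: As to the form of the path, the blind forecast that the path would run in two stages does not hold: the path runs in one stage.

B: Where is the top?

A: In the calculation, the transition state lies at 68% of the stretch of the path in which the bonds change.

B: How does that place it?

A: On its position, the blind forecast that the transition state would be central does not hold: judged by how far the bond changes have come, the transition state is late.

B: How high is it?

A: The path's own top corresponds to a barrier of 31.7 kcal/mol in electronic energy above the minimum at the reactant end of the path at B3LYP-D3(BJ)/def2-SVP in the gas phase. Single points on the same geometries yield a barrier of 36.4 kcal/mol in electronic energy above the minimum at the reactant end of the path at ωB97M-V/def2-TZVP//B3LYP-D3(BJ)/def2-SVP in the gas phase.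

B: And the number that had been put forward?

A: Regarding the height, the blind forecast of 36.0 kcal/mol for the barrier in electronic energy above the minimum at the reactant end of the path at B3LYP-D3(BJ)/def2-SVP in the gas phase came out 4.3 kcal/mol too high.

B: Finish at the product end, with the same four bonds.

A: There H7 is to be looked for beside N1 and H2 beside N8: 97% into the stretch of the path in which the bonds change, the electronic energy at B3LYP-D3(BJ)/def2-SVP in the gas phase stands at 7.5 kcal/mol above the minimum at the reactant end of the path; N1-H7 is 1.09 Å long (bond order 0.79), N8-H2 is 1.02 Å long (0.87), C7-H7 is 1.63 Å long (0.07), O2-H2 is 2.02 Å long (0.04).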